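`CC(C)/[CH:7]=[S+:5]/[O-:6].CC/[CH:8]=[CH:9]\C>>CC[C@H:8]1[O:6][S:5][C@@H:7](C(C)C)[C@H:9]1C`

`CC(C)/[CH:7]=[S+:5]/[O-:6].C/[CH:9]=[CH:8]\c1ccco1>>CC(C)[C@@H:7]1[S:5][O:6][C@H:8](c2ccco2)[C@@H:9]1C`

Read from left to right, both reactions drawn here are of one class: each is a 1,3-dipolar cycloaddition of a sulfine (a thiocarbonyl oxide) to an alkene.

Same in both: the sulfine. Its C7 carries an isopropyl group and is doubly bonded to S5, and S5 is bonded to O6, with the formal plus charge on S5 and the formal minus charge on O6. Also the same: the alkene's C9 carries a methyl group and is doubly bonded to C8. In the ethyl member and the 2-furyl member alike, two bonds form: C7-C9 and O6-C8. C7-S5 drops to a single bond, and so does C9-C8. No bond is drawn as breaking. The one group that changes sits directly on C8, an atom of a forming bond. The ethyl member has an ethyl group there. The 2-furyl member has a 2-furyl group there, a five-membered ring of four carbons and one oxygen, joined to C8 through the ring carbon next to that oxygen. Each product is a saturated five-membered ring with one sulfur, one oxygen and three carbons. Going round it: S5, O6, C8, C9, C7. The isopropyl group stays on C7, the methyl group on C9 and the varied group on C8.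

Both members' barriers are counted from the separated molecules; the kind of energy and the medium stay the same throughout: electronic energy, in the gas phase; the energies at both levels rest on the geometries optimised at B3LYP-D3(BJ)/def2-SVP; gaps of 1.0 kcal/mol or less are left uncalled.

The barriers at M06-2X/def2-TZVP are 18.1 kcal/mol for the ethyl member and 20.4 kcal/mol for the 2-furyl member: the ethyl member has the lower one, by 2.3 kcal/mol.

At ωB97M-V/def2-TZVP, the ethyl member has a barrier of 18.6 kcal/mol and the 2-furyl member one of 20.9 kcal/mol; between the two lies a gap of 2.3 kcal/mol, the ethyl member being the lower.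

Between M06-2X/def2-TZVP and ωB97M-V/def2-TZVP the two barriers move by +0.5 kcal/mol (the ethyl member) and +0.5 kcal/mol (the 2-furyl member); the gap, the 2-furyl member's barrier less the ethyl member's, stays at +2.3 kcal/mol: no move, to the tenth.

Over 481 counted pairs, made of 378 reactions of this class, a gap moves by 0.2 kcal/mol in the median where a barrier moves by 0.3 kcal/mol (sizes alone), and by 0.4 kcal/mol or less in eight pairs of ten; the order that is called at M06-2X/def2-TZVP, in 337 pairs, stands at ωB97M-V/def2-TZVP in 320, is turned round in none and is too close to call in 17; this pair is one of those counted.

As for a further pair of this class, take the gap at M06-2X/def2-TZVP as the estimate of the gap at ωB97M-V/def2-TZVP, usually to within 0.4 kcal/mol; a barrier by itself moves by 0.3 kcal/mol in the median, more than a gap (0.2 kcal/mol) but less than twice as far; the 0.4 kcal/mol comes from the spread of the gaps' moves and holds nothing of the error of either level.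

For this pair the gap's move is 0.0 kcal/mol: within the 0.4 kcal/mol of eight in ten; the ethyl member has the lower barrier at M06-2X/def2-TZVP and at ωB97M-V/def2-TZVP alike: the order holds.

How often such an estimate holds was counted on some computed cases of the class; for further cases it may hold less often.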